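In the step `C[C:6]#[N+:8][N-:7]/[C:2](C)=[N:1]/c1cccnc1>>C[c:6]1[n:8][n:7][c:2](C)[n:1]1-c1cccnc1`, how far has the new ring bond come when the path crosses its saddle point?

As drawn, from left to right, this step is a ring closure of an N-imidoyl nitrile imine to a 4H-1,2,4-triazole.

The chain of the reactant runs C6, N8, N7, C2, N1. C6 carries a methyl group, C2 carries a second one, and N1 carries the pyridine ring. N8 bears a formal plus charge and N7 a formal minus charge. The two ends of the chain are C6 and N1, so joining them closes a five-membered ring. As drawn, C6-N1 forms and no bond breaks. In the product all three groups stay where they were, on C6, C2 and N1. The bond lines along the chain differ between the two drawings, though, and this leaves two matters open. How much of the new bond exists at the saddle point, and what has become of the chain bonds there?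

Start with the gap between the two ends. The optimised saddle point has C6-N1 at 2.47 Å at the transition state, and the finished ring has C6-N1 at 1.39 Å at the product end of the path.

How much bonding spans that gap? Charges are IAO charges and bond orders are Wiberg bond orders in the IAO basis, at B3LYP-D3(BJ)/def2-SVP. The structure shows a bond order of 0.17 for C6-N1 at the transition state. Measured as progress, C6-N1 stands at 11% of its change in bond order. The saddle point is early.

Now the chain. C6-N8 is drawn as a triple bond in the reactant, N7-C2 as a single bond and C2-N1 as a double bond, and all three end up inside the ring. What orders do they carry at the saddle point? The computed structure has a bond order of 2.29 for C6-N8 at the transition state, a bond order of 1.21 for N7-C2 and a bond order of 1.61 for C2-N1.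

Does charge shift at the two atoms that are joining? The calculation places 0.10 e on C6 at the reactant end of the path and 0.16 e on C6 at the transition state. At the other end of the new bond it places -0.36 e on N1 at the reactant end of the path and -0.35 e on N1 at the transition state.

Is there any intermediate on the way from chain to ring? The path has a single stage, and the saddle point has a single imaginary frequency of 200i cm-1.

How high is that saddle point, and where does the step end? Energies are given in electronic energy at ωB97X-D/def2-TZVP//B3LYP-D3(BJ)/def2-SVP in the gas phase, unless something else is named, and a barrier is counted from the minimum at the reactant end of the path. The step has a barrier in electronic energy above the minimum at the reactant end of the path at ωB97X-D/def2-TZVP//B3LYP-D3(BJ)/def2-SVP in the gas phase that comes to 5.2 kcal/mol. It ends with a -55.9 kcal/mol reaction energy in electronic energy between the minima at the two ends of the path at ωB97X-D/def2-TZVP//B3LYP-D3(BJ)/def2-SVP in the gas phase.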